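Notes to self on the ring closure `CN(C)/[C:5](=[CH:4]/[CH:3]=[CH2:2])[CH:1]=[CH2:9]>>CN(C)[C:5]1=[CH:1][CH2:9][CH2:2][CH:3]=[CH:4]1`. Start with what sits where. C5 carries the dimethylamino group and is the middle of the chain: on one side it is double-bonded to C4, which runs on through C3 to the terminal methylene C2; on the other side it is single-bonded to C1, which is double-bonded to the terminal methylene C9. So the reactant `C=C/C=C(\C=C)N(C)C` is an open chain of three double bonds with the amino group on an inner carbon, and both reacting ends are unsubstituted methylene carbons.

What has to happen to reach `CN(C)[C:5]1=[CH:1][CH2:9][CH2:2][CH:3]=[CH:4]1`? The two ends meet and the C2-C9 bond forms, which closes a six-membered carbon ring. The double bonds shift along with it. C2-C3 drops to a single bond, C3-C4 rises to a double bond, C4-C5 drops to a single bond, C5-C1 rises to a double bond, C1-C9 drops to a single bond. The amino group stays on C5 throughout and ends up on a ring double bond.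

Open questions: how high is the barrier for this closure, how far does the product lie from the reactant, and how does each number change when the same optimised structures are re-evaluated with another method?

Convention for these notes: energies are given in electronic energy at B3LYP-D3(BJ)/def2-SVP in the gas phase, unless something else is named, and a barrier is counted from the reactant at its lowest located minimum. For the closure the calculation finds a 26.3 kcal/mol barrier in electronic energy above the reactant at its lowest located minimum at B3LYP-D3(BJ)/def2-SVP in the gas phase. The step comes with a reaction energy of -18.1 kcal/mol in electronic energy between the separate, relaxed molecules of the two sides at B3LYP-D3(BJ)/def2-SVP in the gas phase.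

Next level, the same functional name with another basis set, as a single point. Here the saddle point gives a 28.3 kcal/mol barrier in electronic energy above the reactant at its lowest located minimum at B3LYP/6-31G(d)//B3LYP-D3(BJ)/def2-SVP in the gas phase. As for the shift, set against B3LYP-D3(BJ)/def2-SVP, B3LYP/6-31G(d)//B3LYP-D3(BJ)/def2-SVP raises the barrier, counted from the reactant at its lowest located minimum, by 2.0 kcal/mol, both in electronic energy in the gas phase. Across the step this level has a reaction energy of -17.1 kcal/mol in electronic energy between the separate, relaxed molecules of the two sides at B3LYP/6-31G(d)//B3LYP-D3(BJ)/def2-SVP in the gas phase.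

The remaining level, again as a single point. The result is a 29.3 kcal/mol barrier in electronic energy above the reactant at its lowest located minimum at ωB97X-D/def2-TZVP//B3LYP-D3(BJ)/def2-SVP in the gas phase. Across the step it has a reaction energy of -20.4 kcal/mol in electronic energy between the separate, relaxed molecules of the two sides at ωB97X-D/def2-TZVP//B3LYP-D3(BJ)/def2-SVP in the gas phase. For the shift, set against B3LYP-D3(BJ)/def2-SVP, ωB97X-D/def2-TZVP//B3LYP-D3(BJ)/def2-SVP raises the barrier, counted from the reactant at its lowest located minimum, by 3.0 kcal/mol, both in electronic energy in the gas phase.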